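A: In `c1(c(n(c2ccccc2[c:9]1[O-:5])C)=O)NC(=O)c1[nH]c2c(cccc2)c1.[CH3:2][Br:1]>>[CH3:2][O:5][c:9]1c(NC(c2cc3ccccc3[nH]2)=O)c(=O)n(C)c2c1cccc2.[Br-:1]`, what does it cost to bring O5 onto C2 and take Br1 off it?

B: Begin with the drawing. Which bonds change, and what stands around them?

A: Two bonds are at stake: O5-C2 forms and C2-Br1 breaks. C2 is a methyl carbon, bonded to three hydrogens and Br1. O5 carries the formal negative charge and is bonded to C9, a member of a six-membered ring. One ring neighbour of C9 bears the amide nitrogen, and the other belongs to the fused benzene ring. As drawn, the step is a displacement of halide from an alkyl halide by an aryloxide.

B: Then the open questions are geometric. How close are O5 and C2 at the saddle point, and how stretched is C2-Br1?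

A: The optimised transition state has 2.01 Å for O5-C2 and 2.36 Å for C2-Br1 in the transition state. For comparison, the calculation gives C2-Br1 of length 1.96 Å at the path's start and an O5-C2 distance of 1.44 Å at the path's product end.

B: What do the bond orders say? And C9-O5 is drawn single on both sides, so does its bond order respond at all?

A: One term needs fixing: GFN2-xTB provided both the charges and the Wiberg bond orders. The saddle point shows an O5-C2 bond order of 0.33 at the transition state and a C2-Br1 bond order of 0.57. Beside them stands a C9-O5 bond order of 1.38.

B: Which partner supplies the electrons for the new bond?

A: The substrate has given up charge at the transition state, and the bromomethane has taken up charge at the transition state.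

B: Now the opening question. How high is the climb?

A: One convention applies here: barriers start from the partners' complex, as gas-phase electronic energy, if nothing else is said. Coordinates and energies are those of OrbMol v2 (a neural network potential). For this step the computation finds a 12.9 kcal/mol barrier. The path started from one starting conformer. The potential imitates ωB97M-V/def2-TZVPD.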